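Student: If somebody looks only at the drawn structures of this carboxyl shift, how close can they come to the barrier and to the geometry of the saddle point?

Tutor: Let us begin with what the forecaster had on the desk. It had the reactant `N/[C:9](=[CH:8]/O)[CH2:6][C:4](=O)O`, the product `N[C:9]([CH:8](O)[C:4](=O)O)=[CH2:6]`, the list of bonds that change, and the method to be used. It had no energy, no distance and no bond order. From the drawings anyone can read the following. In the reactant the carboxyl carbon C4 sits on the methylene carbon C6. The amino group stands on C9 and the hydroxyl group on C8. In the product C4 is attached to C8, so C4-C8 forms and C6-C4 breaks. The drawn double bond moves as well: C9-C8 drops to a single bond and C6-C9 rises to a double bond.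

The forecaster pictured the migrating carbon bridging the chain, partly bonded to both termini at once. It reasoned that the amino group could carry positive character on the chain, and that the carboxyl group could take up negative character. The forecaster thought that this push and pull should ease the shift. It also reasoned that stretching a carbon-carbon single bond in a neutral closed-shell molecule should remain costly, so the barrier was expected to stay high. The forecaster judged the two isomers to be of like stability, so the saddle point should lie in the middle of the path. Both partial bonds were expected to be long, and the breaking one was guessed a little shorter than the forming one.

Now to the calculation, starting with the geometry. At the saddle point the reacting atoms C4, C6, C9 and C8 form a ring of four atoms, and the optimised structure has a C4-C8 distance of 1.71 Å at the transition state. On that distance, the forecast of 2.12 Å for C4-C8 was 0.41 Å too long. The bond that lets go starts from a C6-C4 distance of 1.51 Å at the reactant end of the path, and the saddle point shows a C6-C4 distance of 1.73 Å at the transition state. The forecast of 2.05 Å for C6-C4 was 0.32 Å too long.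

Next comes the question of how far each bond has come. A word on terms: by bond order is meant the Wiberg bond order in the IAO basis, by charge the IAO charge, at B3LYP-D3(BJ)/def2-SVP. In those terms, C4-C8 has made 74% of its change in bond order at the transition state, while C6-C4 has made 30% of its change in bond order. Across the pair, on average the two forming and breaking bonds stand at 52% of their change in bond order. As for where the saddle point lies on the path, the blind forecast that the transition state would be central holds: the saddle point is central.

That leaves the height of the climb. The convention is this: barriers are counted from the minimum at the reactant end of the path; unless something else is named they are given in electronic energy, in the gas phase, at ωB97M-V/def2-TZVP//B3LYP-D3(BJ)/def2-SVP. The calculation finds a reaction energy of -0.1 kcal/mol in electronic energy between the minima at the two ends of the path at ωB97M-V/def2-TZVP//B3LYP-D3(BJ)/def2-SVP in the gas phase. The climb itself comes out as a 56.9 kcal/mol barrier in electronic energy above the minimum at the reactant end of the path at ωB97M-V/def2-TZVP//B3LYP-D3(BJ)/def2-SVP in the gas phase. Set against that number, the blind forecast of 47.0 kcal/mol for the barrier in electronic energy above the minimum at the reactant end of the path at ωB97M-V/def2-TZVP//B3LYP-D3(BJ)/def2-SVP in the gas phase was 9.9 kcal/mol too low.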